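Student: What barrier does this step have, and how much does the number depend on the level of theory?

Tutor: Let us start with the structures and leave energies aside for a moment. In the reactant, `C[CH:9](C)[C:5](=[O:6])[N-:1][N+:3](C)(C)C`, N1 carries a negative formal charge and N3 a positive one, and these two atoms are bonded to each other. N3 bears three methyl groups. On its other side N1 is bonded to C5, the acyl carbon, which carries O6 as a doubly bonded oxygen. C5 is also bonded to C9, the carbon of an isopropyl group, with two methyl groups and a hydrogen of its own.

Now the whole reaction as drawn: `C[CH:9](C)[C:5](=[O:6])[N-:1][N+:3](C)(C)C>>C[CH:9](C)[N:1]=[C:5]=[O:6].C[N:3](C)C`. Go through the right-hand side atom by atom. C9 now sits on N1, N1 is doubly bonded to C5, and N3 has left with its three methyl groups as a separate molecule. Both products are neutral as drawn.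

The step drawn here, read from left to right, is a Curtius-type rearrangement of an N-acyl aminimide, the carbon group passing from the acyl carbon to nitrogen as the tertiary amine leaves.

Reading the drawing bond by bond, C9-N1 forms, C9-C5 breaks and N1-N3 breaks. C5-N1 rises to a double bond.

The saddle point of this change and the minima on both sides were optimised at B3LYP-D3(BJ)/def2-SVP, in the gas phase. Every other level here is a single point on those geometries. Two questions are open. How high is the saddle point above the reactant? And how far does that number differ from level to level?

One convention covers the energies from here on: unless something else is named, an energy here is an electronic energy at B3LYP-D3(BJ)/def2-SVP in the gas phase, and a barrier is counted from the reactant at its lowest located minimum. At the level of the geometry, the calculation finds a 30.6 kcal/mol barrier in electronic energy above the reactant at its lowest located minimum at B3LYP-D3(BJ)/def2-SVP in the gas phase.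

Next in line is the same functional with its other basis set, which yields a 28.0 kcal/mol barrier in electronic energy above the reactant at its lowest located minimum at B3LYP-D3(BJ)/def2-TZVP//B3LYP-D3(BJ)/def2-SVP in the gas phase. A second functional with that basis set brings a 32.9 kcal/mol barrier in electronic energy above the reactant at its lowest located minimum at PBE0-D3(BJ)/def2-TZVP//B3LYP-D3(BJ)/def2-SVP in the gas phase. The remaining level has its own functional and its own basis set, and there the saddle point stands at a 36.7 kcal/mol barrier in electronic energy above the reactant at its lowest located minimum at M06-2X/6-31G(d)//B3LYP-D3(BJ)/def2-SVP in the gas phase.

Now the far end of the path, the two separate products against the reactant. The level of the geometry has a reaction energy of -19.6 kcal/mol in electronic energy between the separate, relaxed molecules of the two sides at B3LYP-D3(BJ)/def2-SVP in the gas phase. Its functional with the other basis set has a reaction energy of -21.5 kcal/mol in electronic energy between the separate, relaxed molecules of the two sides at B3LYP-D3(BJ)/def2-TZVP//B3LYP-D3(BJ)/def2-SVP in the gas phase. The second functional comes out with a reaction energy of -17.9 kcal/mol in electronic energy between the separate, relaxed molecules of the two sides at PBE0-D3(BJ)/def2-TZVP//B3LYP-D3(BJ)/def2-SVP in the gas phase. The remaining level closes the series with a reaction energy of -14.5 kcal/mol in electronic energy between the separate, relaxed molecules of the two sides at M06-2X/6-31G(d)//B3LYP-D3(BJ)/def2-SVP in the gas phase.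

That leaves your second question, taken for the barrier and in the same order of levels. Begin with the change of basis set alone. Going from B3LYP-D3(BJ)/def2-SVP to B3LYP-D3(BJ)/def2-TZVP//B3LYP-D3(BJ)/def2-SVP, in electronic energy in the gas phase, lowers the barrier, counted from the reactant at its lowest located minimum, by 2.6 kcal/mol. Then comes the second functional. Going from B3LYP-D3(BJ)/def2-SVP to PBE0-D3(BJ)/def2-TZVP//B3LYP-D3(BJ)/def2-SVP, in electronic energy in the gas phase, raises the barrier, counted from the reactant at its lowest located minimum, by 2.3 kcal/mol. The remaining level comes at the end. Going from B3LYP-D3(BJ)/def2-SVP to M06-2X/6-31G(d)//B3LYP-D3(BJ)/def2-SVP, in electronic energy in the gas phase, raises the barrier, counted from the reactant at its lowest located minimum, by 6.1 kcal/mol.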